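The bonds to be made and broken are named by the atom labels of the reaction as drawn: `CC(=O)[N-:6][N+:2](C)=[CH2:4].O=[N+]([O-])[CH:8]=[CH2:5]>>CC(=O)[N:6]1[N:2](C)[CH2:4][CH2:5][C@H:8]1[N+](=O)[O-]`. As drawn, from left to right, this step is a 1,3-dipolar cycloaddition of an azomethine imine to an alkene. The azomethine imine has N6, with the formal negative charge and an acetyl group, bonded to N2, which has the formal positive charge and a methyl group and is double-bonded to C4, a methylene carbon. The alkene is nitroethene: C8 bears the nitro group and one hydrogen, and C5 is a methylene carbon. Two bonds are new on the product side. C4-C5 forms between the two methylene carbons, and N6-C8 forms between the negatively charged nitrogen and the carbon that bears the nitro group. The drawing shows no single bond breaking: C4-N2 drops to a single bond and C5-C8 drops to a single bond. The product is one molecule with a saturated five-membered ring that holds two bonded nitrogen atoms. The formal charges of N2 and N6 are gone, and C8 is now a stereocentre, drawn as one configuration. The energies are electronic, in the gas phase; a reaction energy is the difference between the separate, relaxed molecules of the two sides; the two levels differ in how the energy is computed, not in the structures: the geometries are those of B3LYP-D3(BJ)/def2-SVP. At B3LYP-D3(BJ)/def2-SVP this step's reaction energy is -50.7 kcal/mol; at B3LYP-D3(BJ)/def2-TZVP it is -41.7 kcal/mol, a shift of +9.0 kcal/mol. Within the class, over 238 counted steps, the same change of level shifts the reaction energy by +8.8 kcal/mol in the median, by +8.0 kcal/mol to +10.1 kcal/mol in eight of ten; this step, one of those counted, lies inside that span. For a further step in this class, the estimate of the reaction energy at B3LYP-D3(BJ)/def2-TZVP is the value at B3LYP-D3(BJ)/def2-SVP plus 8.8 kcal/mol, give or take 1.3 kcal/mol, that span's farthest reach from its median; the margin is on the shift between the two levels alone, not on how accurate either level is. This step by the rule: -50.7 kcal/mol plus 8.8 kcal/mol comes to -41.9 kcal/mol; the calculation at B3LYP-D3(BJ)/def2-TZVP has -41.7 kcal/mol, a gap of 0.2 kcal/mol, inside the margin. With the geometries unchanged, a better level, ωB97M-V/def2-TZVP, gives this step a reaction energy of -52.5 kcal/mol.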